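`[CH2:6]=[N+:2]=[N-:9].N#CC[N:8]=[CH2:5]`

How do these two molecules join up, bond by bond, and how high is the climb?

Keep your eye on a ring of five atoms, C6, N2, N9, N8 and C5, which you can find in this drawing: `[CH2:6]=[N+:2]=[N-:9].N#CC[N:8]=[CH2:5]>>N#CC[N:8]1[N:9]=[N:2][CH2:6][CH2:5]1`.

The step drawn here, read from left to right, is a 1,3-dipolar cycloaddition of a diazo compound to an imine.

To name the molecules, partner A is `[CH2:6]=[N+:2]=[N-:9]`, which bears N2, C6 and N9, and partner B is `[CH2:5]=[N:8]CC#N`, which bears C5 and N8. As drawn, N2 has a formal positive charge and N9 a formal negative charge. C6 and C5 each carry two hydrogens, and N8 bears a methylene unit with the cyano group on it. Two bonds form: C6-C5 and N9-N8. C6-N2 drops to a single bond, and so does C5-N8.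

That leaves some open questions for us. Do the two new bonds come equally far at the saddle point? Where on the path does that point lie? And what does the whole step cost?

Start with the geometry. The optimised saddle point has C6-C5 at 2.04 Å and N9-N8 at 2.31 Å at the transition state. Set beside those are C6-C5 measuring 1.53 Å at the product end of the path and N9-N8 measuring 1.38 Å.

Now for the bonding. Bond orders are Wiberg bond orders in the IAO basis, at B3LYP-D3(BJ)/def2-SVP. The calculation finds C6-C5 with a bond order of 0.47 at the transition state and N9-N8 with a bond order of 0.27. Around the ring stand C6-N2 with a bond order of 1.22, C5-N8 with a bond order of 1.54 and N2-N9 with a bond order of 2.37.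

How far has each new bond come? C6-C5 has made 47% of its change in bond order, and N9-N8 has made 24% of its change in bond order. Put side by side, at the transition state, C6-C5 is further along than N9-N8.

And the place on the path? On average the two forming bonds stand at 36% of their change in bond order at the transition state, and the saddle point is early. The path runs in one stage.

Which pairing of frontier orbitals lies closer? The gap from the HOMO of partner A to the LUMO of partner B at B3LYP-D3(BJ)/def2-SVP, 5.2 eV, is smaller than the gap from the HOMO of partner B to the LUMO of partner A at B3LYP-D3(BJ)/def2-SVP, 6.3 eV.

Next come the energies. The level is M06-2X/def2-TZVP//B3LYP-D3(BJ)/def2-SVP in the gas phase, the energies are given in electronic energy with zero-point energy and a barrier is counted from the complex of the two partners, unless something else is named. How high is the climb? The calculation gives the step a 19.7 kcal/mol barrier at M06-2X/def2-TZVP//B3LYP-D3(BJ)/def2-SVP in the gas phase, in electronic energy with zero-point energy, above the complex of the two partners.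

What does it cost to bend each partner into shape? The electronic distortion energy of partner B at B3LYP-D3(BJ)/def2-SVP in the gas phase, 10.9 kcal/mol, is smaller than that of partner A, 19.5 kcal/mol. Against those costs stands an electronic interaction energy of -20.5 kcal/mol between the two distorted partners at the transition state at B3LYP-D3(BJ)/def2-SVP in the gas phase.

And where does the step end? The five-membered ring comes out with a reaction energy of -17.9 kcal/mol at M06-2X/def2-TZVP//B3LYP-D3(BJ)/def2-SVP in the gas phase, in electronic energy with zero-point energy, between the minima at the two ends of the path.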